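The question: for `Brc1ccccc1[C:10]1=[CH:4][C:6](=[O:7])[C:1](=[O:8])[O:5]1>>Brc1ccccc1[C:10]([CH:4]=[C:6]=[O:7])=[O:5].[C-:1]#[O+:8]`, in what sequence do the bonds change, where does the transition state lie and how high is the barrier?

The reactant is a five-membered ring. C1 bears O8 as a carbonyl group and is bonded to the ring oxygen O5 and to C6. C6 bears O7 as a second carbonyl group, so the two carbonyl groups sit side by side. C10 is bonded to O5, carries the bromophenyl group and is joined by a double bond to C4, and C4 links C10 to C6. Two bonds break, O5-C1 and C1-C6, and C1 leaves with O8 as carbon monoxide. In the drawn product, C4-C6 rises to a double bond, O5-C10 rises to a double bond and C4-C10 drops to a single bond. The step drawn here, read from left to right, is a loss of carbon monoxide from a furan-2,3-dione to an alpha-oxoketene.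

From the structures one would expect the two breaking bonds to behave differently. The forecaster reasoned that C1-C6 should be the weakest single bond of the ring, joining two carbonyl carbons with opposed dipoles. It thought that O5-C1 would be an ester-type bond strengthened by the lone pair of O5. C1-C6 should therefore stretch first, and O5-C1 should let go only after that. The forecaster pictured two stages around a single transition state. The forecaster judged that the conjugated ketene and carbon monoxide should stabilise the product side, so that the transition state should be central. The forecaster reasoned that the barrier would come from cleaving a weak carbon-carbon bond while an acyl-oxygen bond also weakens, offset by the formation of ketene and carbon monoxide.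

For the path, here the level is B3LYP-D3(BJ)/def2-SVP in the gas phase, energies are told in electronic energy and a barrier is measured from the minimum at the reactant end of the path, save where something else is named. Throughout, the bond orders are of Wiberg's kind, in the IAO basis and the charges are IAO charges.

Take O5-C1 and C1-C6: at 2% of the stretch of the path in which the bonds change, the electronic energy at B3LYP-D3(BJ)/def2-SVP in the gas phase is 6.3 kcal/mol above the minimum at the reactant end of the path, with O5-C1 at 1.47 Å (bond order 0.88), C1-C6 at 1.62 Å (0.83).

Where does the transition state lie? 48% of the stretch of the path in which the bonds change lies before the transition state. The blind forecast that the transition state would be central does not hold: the two breaking bonds have made 66% of their change in bond order at the transition state, on average: by that measure (under 40% early, over 60% late) it is late; where it lies on the way, in per cent of the stretch, is another measure.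

Do the two bonds change together or one after the other? The blind forecast that C1-C6 would change before O5-C1 along the path does not hold: along the path O5-C1 changes before C1-C6. O5-C1 reaches half of its change at 26% of the stretch of the path in which the bonds change, and C1-C6 reaches half of its change at 43% of that stretch. The blind forecast that the path would run in two stages does not hold: along the path the bonds change in one stage.

How high is the barrier? The calculation puts it at a 27.8 kcal/mol barrier above the minimum at the reactant end of the path, in electronic energy at ωB97M-V/def2-TZVP//B3LYP-D3(BJ)/def2-SVP in the gas phase. Beside it stands a 28.8 kcal/mol barrier above the minimum at the reactant end of the path, in electronic energy at B3LYP-D3(BJ)/def2-SVP in the gas phase. The blind forecast of 33.0 kcal/mol for the barrier in electronic energy above the minimum at the reactant end of the path at B3LYP-D3(BJ)/def2-SVP in the gas phase was 4.2 kcal/mol too high.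

Back to O5-C1 and C1-C6 on the far side of the saddle point: at 98% of the stretch of the path in which the bonds change, the electronic energy at B3LYP-D3(BJ)/def2-SVP in the gas phase is 23.2 kcal/mol above the minimum at the reactant end of the path, with O5-C1 at 2.48 Å (bond order 0.07), C1-C6 at 2.70 Å (0.05). The point at 98% of that stretch is not the path's end: its energy stands 4.2 kcal/mol above the minimum at the product end of the path. The step has a reaction energy that comes to 19.0 kcal/mol between the minima at the two ends of the path, in electronic energy at B3LYP-D3(BJ)/def2-SVP in the gas phase. This step's reaction energy is better taken from ωB97M-V/def2-TZVP, which on the same geometries gives +11.6 kcal/mol.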